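Both paths start from the same five-membered ring, `CC(=O)OC[C:3]1=[CH:4][C@H:8](C)[S:5](=O)(=O)[CH2:6]1`, and both lose sulfur dioxide, `O=[S:5]=O`. The ring atoms are C3, C4, C8, S5 and C6. C3 carries the acetoxymethyl group, C8 carries a methyl group, and S5 carries two oxygens. C3 and C4 share the ring double bond. The drawn ring has a single stereocentre at C8.

Two bonds break, C8-S5 and C6-S5, and the sulfur leaves with both of its oxygens. What stays behind is a diene: C3-C6 rises to a double bond, C8-C4 rises to a double bond, and C4-C3 drops to a single bond. The ester and the methyl group come through unchanged. All of this is common to the two paths, and the list of changing bonds is the same on each.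

The fork lies in the shape of the new alkene. C8 keeps its methyl group and its hydrogen, and C4 keeps its hydrogen. The new double bond C8-C4 has two possible arrangements. Anyone making this diene cares about that arrangement. The E-alkene path is `CC(=O)OC[C:3]1=[CH:4][C@H:8](C)[S:5](=O)(=O)[CH2:6]1>>CC(=O)OC[C:3](/[CH:4]=[CH:8]/C)=[CH2:6].O=[S:5]=O`, and it gives `C=C(/C=C/C)COC(C)=O`. The Z-alkene path is `CC(=O)OC[C:3]1=[CH:4][C@H:8](C)[S:5](=O)(=O)[CH2:6]1>>CC(=O)OC[C:3](/[CH:4]=[CH:8]\C)=[CH2:6].O=[S:5]=O`, and it gives `C=C(/C=C\C)COC(C)=O`.

To follow a bond through the reaction I use its bond order, and bond orders are Wiberg bond orders in the IAO basis, at B3LYP-D3(BJ)/def2-SVP. Four questions are open. How far have the bonds come at each transition state? How high is each barrier? Which path has the lower barrier, and by how much? What tells the two transition states apart?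

Along the way from ring to diene, the transition state is central in both paths. Take one of the breaking bonds on each path. On the E-alkene path, C6-S5 stands at 47% of its change in bond order at the E-alkene transition state. On the Z-alkene path, C6-S5 stands at 52% of its change in bond order at the Z-alkene transition state.

Now the energies, and how they are counted: barriers are counted from the reactant at its lowest located minimum; unless something else is named they are given in electronic energy, in the gas phase, at ωB97M-V/def2-TZVP//B3LYP-D3(BJ)/def2-SVP. Set side by side, from the Z-alkene path to the E-alkene path the barrier in electronic energy above the reactant at its lowest located minimum at ωB97M-V/def2-TZVP//B3LYP-D3(BJ)/def2-SVP in the gas phase goes down by 5.5 kcal/mol, from 36.2 kcal/mol to 30.7 kcal/mol. On these barriers, the E-alkene path is favoured over the Z-alkene path, of the paths computed.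

What sets the two transition states apart? One place to look is the progress of the breaking bonds, and there the two paths are about the same in the mean share of their change in bond order that the two breaking bonds have made and the share of its change in bond order that C8-S5 has made, all at the transition state. The next thing to ask is how evenly the two bonds go. On that count, the synchronicity at the Z-alkene transition state, 0.93, is larger than that at the E-alkene transition state, 0.87.

Each path ends with a separated diene and sulfur dioxide. Comparing those two ends, the reaction energy in electronic energy between the separate, relaxed molecules of the two sides at ωB97M-V/def2-TZVP//B3LYP-D3(BJ)/def2-SVP in the gas phase on the E-alkene path, 17.7 kcal/mol, is lower than that on the Z-alkene path, 21.4 kcal/mol. A second pair of barriers goes beside the first: the barrier in electronic energy above the reactant at its lowest located minimum at B3LYP-D3(BJ)/def2-SVP in the gas phase on the Z-alkene path, 20.2 kcal/mol, is higher than that on the E-alkene path, 16.2 kcal/mol.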